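`CC(C)(C)[C@H:2]1[CH:8]=[CH:9][CH2:4][O:3][C:5]1=O`

Start with what you can read straight off the drawing, and take C2: it carries a tert-butyl group and one hydrogen, and C5 right next to it is the carbonyl carbon of a cyclic ester. Here is the whole step as drawn: `CC(C)(C)[C@H:2]1[CH:8]=[CH:9][CH2:4][O:3][C:5]1=O>>CC(C)(C)/[CH:2]=[CH:8]/[CH:9]=[CH2:4].O=[C:5]=[O:3]`. As drawn, from left to right, this step is a retro-hetero-Diels-Alder loss of carbon dioxide from a 3,6-dihydro-2-pyranone to a diene.

So what do you have in the reactant? You have a six-membered ring of five carbons and one oxygen, and you read it round as C2, C8, C9, C4, O3, C5. C8 and C9 each carry one hydrogen and share the ring's one carbon-carbon double bond. C4 is a methylene carbon, joined to C9 and to the ring oxygen O3. C5 is bonded to O3, to C2 and to an unlabelled carbonyl oxygen. C2 is the one stereocentre of the ring.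

Which bonds have to go? Two of them: C2-C5 breaks and C4-O3 breaks. The ring is cut in two places, so one molecule becomes two.

And what is new on each side? Take the small fragment. O3-C5 rises to a double bond, and C5 now bears two doubly bonded oxygens and nothing else: that is `O=C=O`. Now take the chain of four carbons, which is the diene `[CH2:4]=[CH:9]/[CH:8]=[CH:2]/C(C)(C)C`. C2-C8 rises to a double bond, C9-C4 rises to a double bond, and C8-C9 drops to a single bond. C2 still bears its tert-butyl group and its hydrogen, its stereocentre is gone, and the tert-butyl group and C9 are drawn trans across the new C2-C8 double bond. C4 is now a methylene end. No bond inside the tert-butyl group changes.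

B3LYP-D3(BJ)/def2-SVP for energies, geometries and harmonic frequencies alike, an ideal gas at 298.15 K and 1 atm; in this class one molecule passes through the saddle point, and barriers count from the reactant at its lowest located minimum. Added here are the changes in zero-point energy and thermal enthalpy and the entropy term, which is minus the temperature times the change in entropy. A correction of -2.9 kcal/mol leads from 40.6 kcal/mol in electronic energy to 37.7 kcal/mol in free energy. One molecule keeps its translation and nearly all its rotation: the entropy term alone comes to -0.2 kcal/mol. Over 491 counted reactions of the class: a median of -2.2 kcal/mol, -2.9 kcal/mol to -1.4 kcal/mol for four in five; here it lies at the lower end of that range. Taking 2.2 kcal/mol off the electronic barrier of each of these reactions gave the one in free energy to within 0.8 kcal/mol in at least four cases in five: the margin to keep. 40.6 kcal/mol less 2.2 kcal/mol leaves 38.4 kcal/mol; computed: 37.7 kcal/mol; the gap, 0.7 kcal/mol, lies inside the margin.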